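`N#C/[CH:1]=[CH:6]/[CH:4]=[CH2:7].C1CC1[CH:3]=[O:9]>>N#C[C@@H:1]1[CH:6]=[CH:4][CH2:7][O:9][C@H:3]1C1CC1`

`[CH2:1]=[CH:6][CH:4]=[CH2:7].C1CC1[CH:3]=[O:9]>>C1CC1[C@H:3]1[CH2:1][CH:6]=[CH:4][CH2:7][O:9]1`

Each of the two reactions drawn here, read from left to right, is a hetero-Diels-Alder reaction of a diene with a heterodienophile.

The cyano member and the hydrogen member share their heterodienophile, cyclopropanecarbaldehyde: its carbonyl carbon C3 carries the cyclopropyl ring and is double-bonded to O9. They also share a four-carbon diene chain that runs C1, C6, C4, C7, with C7 as a methylene end. In both members two bonds form, C1-C3 and C7-O9, and no bond breaks. C1-C6, C4-C7 and C3-O9 each drop to a single bond, and C6-C4 rises to a double bond. The one group that is changed stands on C1, a terminal carbon of the diene and an atom that gains a bond in the reaction. The cyano member has a cyano group there; the hydrogen member has a hydrogen, and its diene is butadiene. Each product is a six-membered ring of C1, C6, C4, C7, O9 and C3, containing one oxygen atom, with the cyclopropyl ring on C3. In the product of the cyano member, the cyano group stands on C1, next to C3, and both C1 and C3 are stereocentres. In the product of the hydrogen member, C1 is a methylene carbon and C3 is the one stereocentre.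

All barriers here are electronic energies in the gas phase; a barrier means, for both members, the height above the separated molecules; no structure is optimised anew for either level: the geometries are those of B3LYP-D3(BJ)/def2-SVP; a gap is called only where it is larger than 1.0 kcal/mol. Each member's transition state is the exo one; the endo paths are not compared here.

For the cyano member the barrier at B3LYP-D3(BJ)/def2-SVP is 23.6 kcal/mol, for the hydrogen member it is 25.4 kcal/mol; between the two lies a gap of 1.8 kcal/mol, the cyano member being the lower.

The cyano member comes to a barrier of 28.2 kcal/mol at ωB97M-V/def2-TZVP, the hydrogen member to one of 30.1 kcal/mol: the cyano member has the lower barrier, by 1.9 kcal/mol.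

Between B3LYP-D3(BJ)/def2-SVP and ωB97M-V/def2-TZVP the two barriers move by +4.6 kcal/mol (the cyano member) and +4.7 kcal/mol (the hydrogen member); the gap, the hydrogen member's barrier less the cyano member's, goes from +1.8 kcal/mol to +1.9 kcal/mol: a move of 0.1 kcal/mol.

Over 509 counted pairs, made of 516 reactions of this class, the same change of level moves a barrier by 5.1 kcal/mol in the median and a pair's gap by 0.5 kcal/mol, sizes without sign; eight of ten gaps move by 0.9 kcal/mol or less; 357 of the pairs have a gap that is called at B3LYP-D3(BJ)/def2-SVP: at ωB97M-V/def2-TZVP the order is kept in 331 of these, turned round in 1 and too close to call in 25; this pair is one of those counted.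

Where a further pair of the class comes in, carry the gap over from B3LYP-D3(BJ)/def2-SVP to ωB97M-V/def2-TZVP unchanged and allow 0.9 kcal/mol, which covers eight cases of ten; a single barrier is another matter: its median move, 5.1 kcal/mol, is at least twice the gap's, 0.5 kcal/mol; these numbers are on the change of level alone, not on how true either level is.

This pair's own move of the gap, 0.1 kcal/mol, lies within the 0.9 kcal/mol that covers eight cases of ten; and the order stands: the lower barrier is the cyano member's at B3LYP-D3(BJ)/def2-SVP and at ωB97M-V/def2-TZVP.

How often such an estimate holds was counted on some computed cases of the class; for further cases it may hold less often.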